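Look at the drawn structures with me. The starting molecule is `CC(C#N)CC(N)=O`, and with its labels it reads `C[CH:8](CC(N)=O)[C:2]#[N:7]`. C8 is a carbon that carries one hydrogen, a methyl group, a methylene group that leads on to a primary amide, and the cyano group. Within that cyano group C2 is the atom joined to C8, and N7 sits at the outer end, triply bonded to C2.

Now the product, `C[CH:8](CC(N)=O)[N+:7]#[C-:2]`. What is different? The same two atoms are still triply bonded to one another, but the unit is attached the other way round: N7 is joined to C8 and bears a formal positive charge, while C2 is terminal and bears a formal negative charge. The methyl group, the methylene group and the amide are drawn the same on both sides.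

Which bonds does that take? C8-C2 breaks. C8-N7 forms. Both changes belong to the same step, and both involve C8. The whole reaction is `C[CH:8](CC(N)=O)[C:2]#[N:7]>>C[CH:8](CC(N)=O)[N+:7]#[C-:2]`.

You need a convention for the energies at this point. Here it is: what follows is electronic energy at B3LYP-D3(BJ)/def2-SVP in the gas phase wherever nothing else is named, with each barrier counted from the minimum at the reactant end of the path. The saddle point and the two minima beside it were optimised at that level, and each further level was then applied to those structures as they stand.

That leaves you with three questions. How high is the barrier for turning the cyano group round at C8? What do the further levels make of that same barrier? And what does the isocyanide end of the path cost against the nitrile end?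

Take the barriers together: keeping the structures of the saddle point and of the minima on both sides as B3LYP-D3(BJ)/def2-SVP gave them, the barrier in electronic energy above the minimum at the reactant end of the path in the gas phase is 61.9 kcal/mol at B3LYP-D3(BJ)/def2-SVP, 62.3 kcal/mol at B3LYP/def2-SVP, 60.2 kcal/mol at M06-2X/def2-TZVP and 58.7 kcal/mol at ωB97M-V/def2-TZVP.

Now the two ends of the path. For the level of the geometries, the product minimum stands against the reactant minimum with a reaction energy of 18.6 kcal/mol in electronic energy between the minima at the two ends of the path at B3LYP-D3(BJ)/def2-SVP in the gas phase. Leaving out the dispersion term, you get a reaction energy of 18.8 kcal/mol in electronic energy between the minima at the two ends of the path at B3LYP/def2-SVP//B3LYP-D3(BJ)/def2-SVP in the gas phase. With the next level in line, the calculation gives a reaction energy of 18.8 kcal/mol in electronic energy between the minima at the two ends of the path at M06-2X/def2-TZVP//B3LYP-D3(BJ)/def2-SVP in the gas phase. The last one returns a reaction energy of 19.0 kcal/mol in electronic energy between the minima at the two ends of the path at ωB97M-V/def2-TZVP//B3LYP-D3(BJ)/def2-SVP in the gas phase.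

How do the barriers stand against the one at the geometries' own level? Keep the same order of levels as we go. To begin, in electronic energy in the gas phase, the change from B3LYP-D3(BJ)/def2-SVP to B3LYP/def2-SVP//B3LYP-D3(BJ)/def2-SVP moves the barrier, counted from the minimum at the reactant end of the path, by 0.4 kcal/mol, which counts as about the same. Next, in electronic energy in the gas phase, the change from B3LYP-D3(BJ)/def2-SVP to M06-2X/def2-TZVP//B3LYP-D3(BJ)/def2-SVP lowers the barrier, counted from the minimum at the reactant end of the path, by 1.7 kcal/mol. And to finish, in electronic energy in the gas phase, the change from B3LYP-D3(BJ)/def2-SVP to ωB97M-V/def2-TZVP//B3LYP-D3(BJ)/def2-SVP lowers the barrier, counted from the minimum at the reactant end of the path, by 3.2 kcal/mol.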